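`O=[N+]([O-])c1ccc([C@H:5]([CH:6]=[CH2:3])[S:9][C:7]#[N:1])cc1`

Student: How high is the barrier of this step, and how far does the number depend on the level of theory?

Tutor: Begin with the ring of six atoms at the saddle point, C5, C6, C3, N1, C7 and S9, and with the step it belongs to: `O=[N+]([O-])c1ccc([C@H:5]([CH:6]=[CH2:3])[S:9][C:7]#[N:1])cc1>>O=[N+]([O-])c1ccc(/[CH:5]=[CH:6]\[CH2:3][N:1]=[C:7]=[S:9])cc1`. Now read the left side atom by atom. C5 carries the benzene ring with its nitro group, the vinyl group made of C6 and C3, and the sulfur S9. S9 is bonded to C7, and C7 is triple-bonded to N1. On the right side, N1 is bonded to C3, and S9 is bonded to C7 alone. So N1-C3 forms and S9-C5 breaks. In the same step, C6-C3 drops to a single bond, C5-C6 rises to a double bond and C7-S9 rises to a double bond, while N1-C7 goes from a triple to a double bond.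

As drawn, from left to right, this step is a [3,3]-sigmatropic rearrangement of an allylic cyanate or thiocyanate to an isocyanate or isothiocyanate.

The saddle point and the minima on both sides were optimised at B3LYP-D3(BJ)/def2-SVP, and every other level here is a single point on those structures. Several questions are open. How high does the saddle point lie above the reactant? Where does the product lie against the reactant? What part does the dispersion term play, and what does a further level give?

Let us take them in turn. Energies are given in electronic energy at B3LYP-D3(BJ)/def2-SVP in the gas phase, unless something else is named, and a barrier is counted from the reactant at its lowest located minimum. The calculation gives the step a barrier of 15.4 kcal/mol at B3LYP-D3(BJ)/def2-SVP in the gas phase, in electronic energy, above the reactant at its lowest located minimum. Its two ends are separated by a -15.4 kcal/mol reaction energy at B3LYP-D3(BJ)/def2-SVP in the gas phase, in electronic energy, between the reactant and the product, each at its lowest located minimum.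

Next comes the single point that carries the same name with the dispersion term left off, and it has a barrier of 16.8 kcal/mol at B3LYP/def2-SVP//B3LYP-D3(BJ)/def2-SVP in the gas phase, in electronic energy, above the reactant at its lowest located minimum. For the two ends of the step, that single point has a -15.2 kcal/mol reaction energy at B3LYP/def2-SVP//B3LYP-D3(BJ)/def2-SVP in the gas phase, in electronic energy, between the reactant and the product, each at its lowest located minimum. What, then, is the dispersion term's part in the barrier? At B3LYP-D3(BJ)/def2-SVP, in electronic energy, the D3(BJ) dispersion term lowers the barrier, counted from the reactant at its lowest located minimum, by 1.4 kcal/mol.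

And the third level? Here the step has a barrier of 19.2 kcal/mol at PBE0-D3(BJ)/def2-SVP//B3LYP-D3(BJ)/def2-SVP in the gas phase, in electronic energy, above the reactant at its lowest located minimum. Its two ends are separated by a -16.5 kcal/mol reaction energy at PBE0-D3(BJ)/def2-SVP//B3LYP-D3(BJ)/def2-SVP in the gas phase, in electronic energy, between the reactant and the product, each at its lowest located minimum. Set this beside the level of the geometry: in electronic energy in the gas phase, the change from B3LYP-D3(BJ)/def2-SVP to PBE0-D3(BJ)/def2-SVP//B3LYP-D3(BJ)/def2-SVP raises the barrier, counted from the reactant at its lowest located minimum, by 3.8 kcal/mol. Outside that comparison, ωB97M-V/def2-TZVP, which benchmarks usually find more accurate, gives this step a barrier of 25.7 kcal/mol and a reaction energy of -6.1 kcal/mol on the same geometries.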